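Both sides of the step share every bond. The piperidine ring keeps its methyl group, the sulfonyl group stays on the benzene ring, and the pyrazole keeps its methyl and trifluoromethyl groups. I draw the molecule: `c1[c:6]([c:5](S(N2[C@H](C)CCCC2)(=O)=O)ccc1)[NH:2][C:1]([c:3]1n(nc(C(F)(F)F)c1)C)=[O:7]`. The moving part is C1-N2, with the carbonyl on C1 and the benzene ring on N2. What happens here is a turn around the bond from carbon to nitrogen of an N-aryl amide. My numbers have a single origin. The source of energies and coordinates is OrbMol v2, a neural network potential. I read the ends off the drawing. Before the turn C6 stands on the side of O7, and after the turn H2 does.

The forecaster took the start for the usual anilide arrangement and the end for the less favoured form, with the aryl ring facing the pyrazole. The barrier, the forecaster reasoned, came mainly from breaking the conjugation of the lone pair on N2 with the carbonyl at C1, a conjugation already weakened by leakage into the ring and by the pull of the ortho sulfonyl group, while the electron-poor pyrazole made C1 more demanding and partly compensated. With no polar surroundings to stabilise the ground state, the forecaster judged that barrier moderate. A hydrogen bond from H2 to a sulfonyl oxygen in the start was strained or lost at the saddle point as N2 pyramidalised, and the forecaster added a little for it. In the end form, the forecaster pictured the aryl ring and its sulfonyl piperidine twisting away from the pyrazole, losing conjugation, gaining steric strain and keeping only a weakened hydrogen bond, and judged that form clearly uphill. At the saddle point, the forecaster thought, C1-N2 lost its partial double-bond character and stretched.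

Now the calculation. Barriers start from the starting minimum, in gas-phase electronic energy. I find a saddle point 15.5 kcal/mol above the start. The path was followed from one starting conformer. The forecast of 17.0 kcal/mol for the barrier proved 1.5 kcal/mol too high. Then I look at the end of the path. Counted from the start, the final form is 9.7 kcal/mol higher. I also read off a return barrier of 5.8 kcal/mol. For the end minus the start the forecast stood at 6.0 kcal/mol, 3.7 kcal/mol too low. I turn to the shape. C1-N2 goes from 1.36 Å through 1.43 Å in the transition structure to 1.38 Å. For the axis at the saddle point the guess was 1.44 Å, 0.01 Å too long. At the transition state the angle sum at N2 comes to about 345°; it is 359° before the turn and 358° after the turn. At the transition state the dihedral angle O7-C1-N2-H2 comes to 106°; it is about 175° before the turn and about 30° after the turn. The torsion angle O7-C1-N2-C6 reads -116° at the saddle point, against about 5° before the turn and about -170° after the turn. At the transition state both groups on N2 lean away from O7, one on each face of the carbonyl plane. C6-N2 turns as well on the way. At the transition state the tilt about C6-N2, counted from flat, comes to about 25°; it is about 30° before the turn and about 35° after the turn. Just one of the two ways over the top was calculated. I take a last look at the carbonyl carbon. Before the turn C1-O7 is 1.22 Å, at the saddle point 1.20 Å, after the turn 1.21 Å. C1-C3 stands at 1.47 Å at the saddle point, against 1.48 Å before the turn and 1.48 Å after the turn. The potential imitates ωB97M-V in def2-TZVPD.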